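`CCC[C:7]1=[C:5](C)[CH2:4]S[CH2:9]1`

Student: What happens to the loss of hydrogen from this sulfur ring when the group on C7 is changed?

Tutor: The single change is the group on C7. The first molecule, `CCC[C:7]1=[C:5](C)[CH2:4]S[CH2:9]1`, carries propyl there; the second, `COC(=O)O[C:7]1=[C:5](C)[CH2:4]S[CH2:9]1`, carries methoxycarbonyloxy, and nothing else differs. Let us read the propyl reaction as drawn: `CCC[C:7]1=[C:5](C)[CH2:4]S[CH2:9]1>>CCC[c:7]1[c:5](C)[cH:4]s[cH:9]1.[H][H]`. The ring has five atoms, one of them sulfur. In this step H4-C4 breaks, C9-H9 breaks and H4-H9 forms. Around the ring, C5-C7 drops to a single bond, while C4-C5 and C7-C9 each rise to a double bond. Now place the change. C7 keeps its three neighbours, and it is bonded directly to C9, the carbon that loses H9. C4, the carbon that loses H4, lies two bonds from C7.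

That leaves several open questions. How high is the barrier with each group? How long are the two breaking bonds at the transition state, and how far has each come? Where does the reaction end?

Start with the energies: unless something else is named, barriers are counted from the reactant at its lowest located minimum and given in electronic energy, in the gas phase, at ωB97M-V/def2-TZVP//B3LYP-D3(BJ)/def2-SVP. Going between the two groups, from the methoxycarbonyloxy member to the propyl member the barrier in electronic energy above the reactant at its lowest located minimum at ωB97M-V/def2-TZVP//B3LYP-D3(BJ)/def2-SVP in the gas phase goes down by 1.8 kcal/mol, from 65.5 kcal/mol to 63.7 kcal/mol.

Next, look inside each transition state. Take C9-H9, the bond on the neighbour of C7, and set H4-C4 beside it. For the propyl group, H4-C4 at the transition state of the propyl member, 1.55 Å, and C9-H9, 1.55 Å, are about the same. Now swap in the methoxycarbonyloxy group: H4-C4 at the transition state of the methoxycarbonyloxy member, 1.54 Å, and C9-H9, 1.55 Å, are about the same.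

Length is one measure of progress, and bond order gives another. Here, by bond order is meant the Wiberg bond order in the IAO basis, at B3LYP-D3(BJ)/def2-SVP. How do the two breaking bonds stand against each other in each member? At the transition state of the propyl member, C9-H9 and H4-C4 are about equally far along, and C9-H9 and H4-C4 are about equally far along at the transition state of the methoxycarbonyloxy member.

Where does this point lie on the path? The transition state is central in both members. Now set the members side by side, with the new bond H4-H9 included: the two members are about the same in the H4-H9 distance, the H4-C4 distance, the C9-H9 distance, the share of its change in bond order that H4-H9 has made, the share of its change in bond order that H4-C4 has made and the share of its change in bond order that C9-H9 has made, all at the transition state.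

Where does the step end, once the two hydrogens have left as one molecule? The reaction energy in electronic energy between the separate, relaxed molecules of the two sides at ωB97M-V/def2-TZVP//B3LYP-D3(BJ)/def2-SVP in the gas phase for the propyl member, 16.8 kcal/mol, is lower than that for the methoxycarbonyloxy member, 18.3 kcal/mol.

One last comparison of barriers comes from the level of the geometries: the barrier in electronic energy above the reactant at its lowest located minimum at B3LYP-D3(BJ)/def2-SVP in the gas phase for the methoxycarbonyloxy member, 61.9 kcal/mol, is higher than that for the propyl member, 60.5 kcal/mol.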